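Which number should I quote as the barrier of this step?

Let us take it slowly, and begin with the groups on the reacting atoms in `O=c1o[cH:8][c:7](C(F)(F)F)[cH:9][cH:3]1.C[C:6]#[C:1]C=O>>C[C:6]1=[C:1](C=O)[C@H:3]2C(=O)O[C@@H:8]1[C:7](C(F)(F)F)=[CH:9]2`. On the ring, C7 carries the trifluoromethyl group, C3 sits next to the ring carbonyl carbon, and C8 sits next to the ring oxygen. On the alkyne, C1 carries the aldehyde group and C6 carries the methyl group. Bonds C3-C1 and C8-C6 form, C1-C6 drops from a triple to a double bond, C3-C9 and C7-C8 drop to single bonds, and C9-C7 rises to a double bond.

The step drawn here, read from left to right, is a Diels-Alder reaction of a 2-pyrone with an alkyne.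

The forecaster reasoned that the aldehyde group on C1 would lower the empty orbital of the alkyne. The forecaster thought that the ring carbonyl and the trifluoromethyl group would pull density out of the ring. It reasoned that two electron-poor partners would keep the frontier orbital gap from being small. The methyl group on C6 was thought to raise the barrier slightly. The forecaster expected a barrier above that of a simple diene with an activated alkene.

The forecaster reasoned that forming two sigma bonds should release much energy. It thought the ring would give up a delocalized conjugated system. It thought the bridge of the bicyclic product would cost energy as well. The forecaster concluded that these costs would leave the step less exothermic than a plain alkyne reaction.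

To put an energy on all this, one convention comes first. The level is ωB97M-V/def2-TZVP//B3LYP-D3(BJ)/def2-SVP in the gas phase and the energies are given in electronic energy, unless something else is named; a barrier is counted from the separated molecules. For the climb to the saddle point, the calculation gives a barrier of 22.1 kcal/mol in electronic energy above the separated molecules at ωB97M-V/def2-TZVP//B3LYP-D3(BJ)/def2-SVP in the gas phase.

The blind forecast of 27.0 kcal/mol for the barrier in electronic energy above the separated molecules at ωB97M-V/def2-TZVP//B3LYP-D3(BJ)/def2-SVP in the gas phase lies 4.9 kcal/mol over the calculated value.

Now move the zero to the complex that the two partners form. The same saddle point then carries a barrier of 27.9 kcal/mol in electronic energy above the complex of the two partners at ωB97M-V/def2-TZVP//B3LYP-D3(BJ)/def2-SVP in the gas phase. Counted from the complex of the two partners the barrier in electronic energy at B3LYP-D3(BJ)/def2-SVP in the gas phase is 8.3 kcal/mol higher than counted from the separated molecules. Keep basis-set superposition in mind: with a double-zeta basis, partners that sit close use each other's basis functions, so the complex and the saddle point both come out a few kcal/mol too low relative to the separated molecules.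

Next, keep the structures and change the level alone. Keeping the structures of the saddle point and of the minima on both sides as B3LYP-D3(BJ)/def2-SVP gave them, the barrier in electronic energy above the separated molecules in the gas phase is 17.3 kcal/mol at B3LYP-D3(BJ)/def2-SVP, 19.4 kcal/mol at M06-2X/6-31G(d), 15.0 kcal/mol at PBE0-D3(BJ)/def2-SVP, 22.7 kcal/mol at ωB97X-D/6-311+G(d,p) and 22.1 kcal/mol at ωB97M-V/def2-TZVP. Three of these figures can also be read as shifts. In electronic energy in the gas phase, the change from B3LYP-D3(BJ)/def2-SVP to M06-2X/6-31G(d)//B3LYP-D3(BJ)/def2-SVP raises the barrier, counted from the separated molecules, by 2.1 kcal/mol. Next, in electronic energy in the gas phase, the change from B3LYP-D3(BJ)/def2-SVP to PBE0-D3(BJ)/def2-SVP//B3LYP-D3(BJ)/def2-SVP lowers the barrier, counted from the separated molecules, by 2.3 kcal/mol. Then, in electronic energy in the gas phase, the change from B3LYP-D3(BJ)/def2-SVP to ωB97X-D/6-311+G(d,p)//B3LYP-D3(BJ)/def2-SVP raises the barrier, counted from the separated molecules, by 5.4 kcal/mol.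

The continuum media come last. Going from the gas phase to a conductor-like polarizable continuum model of acetonitrile at B3LYP-D3(BJ)/def2-SVP, in electronic energy, moves the barrier, counted from the separated molecules, by 0.9 kcal/mol, which counts as about the same, and going from the gas phase to the SMD (solvation model based on density) continuum model of acetonitrile at B3LYP-D3(BJ)/def2-SVP, in electronic energy, moves the barrier, counted from the separated molecules, by 0.7 kcal/mol, which counts as about the same. For the other solvent, going from the gas phase to a conductor-like polarizable continuum model of toluene at B3LYP-D3(BJ)/def2-SVP, in electronic energy, moves the barrier, counted from the separated molecules, by 0.5 kcal/mol, which counts as about the same, and going from the gas phase to the SMD (solvation model based on density) continuum model of toluene at B3LYP-D3(BJ)/def2-SVP, in electronic energy, moves the barrier, counted from the separated molecules, by 1.0 kcal/mol, which counts as about the same.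

That leaves the place where the step leads. The step has a reaction energy of -36.1 kcal/mol in electronic energy between the minima at the two ends of the path at ωB97M-V/def2-TZVP//B3LYP-D3(BJ)/def2-SVP in the gas phase. It also has a reaction energy of -32.7 kcal/mol in electronic energy between the minima at the two ends of the path at B3LYP-D3(BJ)/def2-SVP in the gas phase. The calculation adds a reaction energy of -41.9 kcal/mol in electronic energy between the separate, relaxed molecules of the two sides at ωB97M-V/def2-TZVP//B3LYP-D3(BJ)/def2-SVP in the gas phase.

The blind forecast of -24.0 kcal/mol for the reaction energy in electronic energy between the separate, relaxed molecules of the two sides at ωB97M-V/def2-TZVP//B3LYP-D3(BJ)/def2-SVP in the gas phase lies 17.9 kcal/mol over the calculated value.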